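`COC(OC)[C@:5]1(C)[CH:7]=[CH:2][CH2:6][S:1]1(=O)=O`

Start with C5: it is a ring carbon carrying a methyl group and a dimethoxymethyl group, and it has no hydrogen. It is bonded to S1, the sulfone sulfur with its two oxygens. On the other side of S1 sits C6, a plain ring methylene with nothing on it but two hydrogens. Between C5 and C6 run the two ring carbons C7 and C2, each with one hydrogen, and they share the double bond. The ring has five atoms. The reaction as drawn is `COC(OC)[C@:5]1(C)[CH:7]=[CH:2][CH2:6][S:1]1(=O)=O>>COC(OC)/[C:5](C)=[CH:7]\[CH:2]=[CH2:6].O=[S:1]=O`.

The step drawn here, read from left to right, is a cheletropic loss of sulfur dioxide from a 3-sulfolene to a diene.

Comparing the two sides, the bonds C5-S1 and C6-S1 both break. C5-C7 rises to a double bond, C2-C6 rises to a double bond, and C7-C2 drops to a single bond. S1 leaves with both of its oxygens, and the methyl and dimethoxymethyl groups stay on C5 in the open-chain diene.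

The forecaster reasoned that nothing else would form in this step, so the whole event should run through one transition state in one stage. The forecaster argued that the two bonds to sulfur would differ. A sulfur bond to a tertiary carbon such as C5 should be longer and weaker than the one to the ring methylene C6. Any charge or radical character at C5 should also be better stabilised by its substituents than at C6. So C5-S1 should lengthen first, and C6-S1 should lag behind it in the same stage. On the height of the climb, the forecaster reasoned that two sigma bonds to sulfur would be lost before the conjugation of the diene and the stability of sulfur dioxide were fully gained. It expected the weaker bond at C5 to bring the barrier down somewhat. The forecaster concluded that bond breaking would be advanced while the new pi bonds were only partly formed, so the transition state should be central, roughly midway between the two ends of the reaction.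

Now to the path itself, and to what the calculation gives for it. Barriers are counted from the minimum at the reactant end of the path; unless something else is named they are given in electronic energy, in the gas phase, at B3LYP-D3(BJ)/def2-SVP. By bond order is meant the Wiberg bond order in the IAO basis.

The two bonds to watch are the ones that S1 must give up. Where do they stand on the way up?

At 26% of the stretch of the path in which the bonds change the electronic energy at B3LYP-D3(BJ)/def2-SVP in the gas phase is 16.7 kcal/mol above the minimum at the reactant end of the path, with C5-S1 at 2.10 Å (bond order 0.54), C6-S1 at 2.21 Å (0.51).

Next comes the top of the climb, the transition state. The calculation finds a barrier in electronic energy above the minimum at the reactant end of the path at B3LYP-D3(BJ)/def2-SVP in the gas phase that comes to 22.7 kcal/mol. Next to it stands a barrier in electronic energy above the minimum at the reactant end of the path at ωB97M-V/def2-TZVP//B3LYP-D3(BJ)/def2-SVP in the gas phase that comes to 37.9 kcal/mol. On the height of the top, the blind forecast of 30.0 kcal/mol for the barrier in electronic energy above the minimum at the reactant end of the path at B3LYP-D3(BJ)/def2-SVP in the gas phase came out 7.3 kcal/mol too high.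

Where on the path does that top lie? The transition state lies at 48% of the stretch of the path in which the bonds change. The blind forecast that the transition state would be central holds: judged by how far the bond changes have come, the transition state is central.

Do C5-S1 and C6-S1 change together, or one after the other? Each bond can be followed on its own. C5-S1 reaches half of its change at 46% of the stretch of the path in which the bonds change, and C6-S1 reaches half of its change at 38% of that stretch. Regarding the sequence of the two, the blind forecast that C5-S1 would change before C6-S1 along the path has the numbers leaning against it: they put C6-S1 ahead, though not by enough on every measure for a firm call. The forecast that the path would run in one stage holds: along the path the bonds change in one stage.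

What is left between S1 and the two carbons on the far side of the top? At 98% of the stretch of the path in which the bonds change the electronic energy at B3LYP-D3(BJ)/def2-SVP in the gas phase is 12.8 kcal/mol above the minimum at the reactant end of the path, with C5-S1 at 2.70 Å (bond order 0.09), C6-S1 at 3.03 Å (0.03). The point at 98% of that stretch is not the path's end: its energy stands 7.0 kcal/mol above the minimum at the product end of the path. The step as a whole has a reaction energy in electronic energy between the minima at the two ends of the path at B3LYP-D3(BJ)/def2-SVP in the gas phase that comes to 5.8 kcal/mol. This step's reaction energy is better taken from ωB97M-V/def2-TZVP, which on the same geometries gives +18.1 kcal/mol.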